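What can be trusted before any calculation? Only the drawing, so start there: `CC[B:8](CC)[CH2:3][C:1](c1ccncc1)=[O:2]>>CC[B:8](CC)[O:2][C:1](c1ccncc1)=[CH2:3]`. B8 carries two ethyl groups and is bonded to C3, a methylene carbon. C3 is bonded to the carbonyl carbon C1, and C1 also bears a pyridine ring. O2 is the carbonyl oxygen, separated from B8 by two atoms along the chain. On the right of the arrow, B8-O2 forms and B8-C3 breaks. C3-C1 rises to a double bond and C1-O2 drops to a single bond, which leaves a boron enolate. The step drawn here, read from left to right, is a 1,3-shift of boron from carbon to oxygen in an alpha-boryl ketone.

What would one predict from these structures alone? One would expect O2 to reach B8 through a four-membered arrangement. The forecaster reasoned that O2 was already placed to donate into the empty boron orbital. It thought that this would keep the distortion small and the barrier low. The forecaster argued that the new boron-oxygen bond would be much stronger than the lost boron-carbon bond. It expected a clearly exothermic step even after paying for a carbonyl double bond traded against a weaker carbon-carbon double bond.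

A sceptic now wants a number, and a number needs its terms. What follows is electronic energy at ωB97M-V/def2-TZVP on geometries from B3LYP-D3(BJ)/def2-SVP in the gas phase, with each barrier counted from the reactant at its lowest located minimum, wherever nothing else is named. How high is the climb? The calculation arrives at a barrier that comes to 8.5 kcal/mol in electronic energy above the reactant at its lowest located minimum at ωB97M-V/def2-TZVP//B3LYP-D3(BJ)/def2-SVP in the gas phase. On the height of this saddle point, the blind forecast of 12.0 kcal/mol for the barrier in electronic energy above the reactant at its lowest located minimum at ωB97M-V/def2-TZVP//B3LYP-D3(BJ)/def2-SVP in the gas phase turned out 3.5 kcal/mol too high.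

How firm is that figure when the method for the energy changes? On the geometries optimised at B3LYP-D3(BJ)/def2-SVP, the saddle point's and those of the minima on both sides, the barrier in electronic energy above the reactant at its lowest located minimum in the gas phase comes to 9.0 kcal/mol at B3LYP-D3(BJ)/def2-SVP, 9.2 kcal/mol at B3LYP-D3(BJ)/6-31G(d), 11.0 kcal/mol at B3LYP-D3(BJ)/def2-TZVP, 6.7 kcal/mol at PBE0-D3(BJ)/def2-SVP and 8.5 kcal/mol at ωB97M-V/def2-TZVP. Does the answer depend on the basis set? With B3LYP-D3(BJ)/def2-SVP as the reference, B3LYP-D3(BJ)/6-31G(d)//B3LYP-D3(BJ)/def2-SVP moves the barrier, counted from the reactant at its lowest located minimum, by no more than 0.2 kcal/mol, in electronic energy in the gas phase: the two values count as about the same. With B3LYP-D3(BJ)/def2-SVP as the reference, B3LYP-D3(BJ)/def2-TZVP//B3LYP-D3(BJ)/def2-SVP gives a barrier, counted from the reactant at its lowest located minimum, that is 2.0 kcal/mol higher, in electronic energy in the gas phase. And does it depend on the functional? With B3LYP-D3(BJ)/def2-SVP as the reference, PBE0-D3(BJ)/def2-SVP//B3LYP-D3(BJ)/def2-SVP gives a barrier, counted from the reactant at its lowest located minimum, that is 2.3 kcal/mol lower, in electronic energy in the gas phase.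

One question remains: where does the step lead? The path ends with a reaction energy that comes to -17.5 kcal/mol in electronic energy between the minima at the two ends of the path at ωB97M-V/def2-TZVP//B3LYP-D3(BJ)/def2-SVP in the gas phase. The geometry's own method yields a reaction energy that comes to -18.7 kcal/mol in electronic energy between the minima at the two ends of the path at B3LYP-D3(BJ)/def2-SVP in the gas phase. A third count shows a reaction energy that comes to -16.5 kcal/mol in electronic energy between the reactant and the product, each at its lowest located minimum at ωB97M-V/def2-TZVP//B3LYP-D3(BJ)/def2-SVP in the gas phase. The blind forecast of -24.0 kcal/mol for the reaction energy in electronic energy between the reactant and the product, each at its lowest located minimum at ωB97M-V/def2-TZVP//B3LYP-D3(BJ)/def2-SVP in the gas phase turned out 7.5 kcal/mol too low.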